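In `C/[CH:9]=[CH:3]/N.C[CH:2](C)[CH:4]=O>>C[CH:9]([CH:4]=O)[CH:3](N)[CH:2](C)C`, C2-C3 and C4-C9 have to be made and C2-C4 has to be broken. Two carbon-carbon bonds form, a carbon-carbon bond breaks and a carbon-carbon double bond becomes a single bond: this step and the other members of its class, steps that start from two molecules, taken from a public data set and computed anew, share this pattern of bonds. For the class it counts which bonds change and which of them share an atom, nothing else in the molecules; no member has more than 10 non-hydrogen atoms.

What are the two molecules? The enamine `C/[CH:9]=[CH:3]/N` is a chain of three carbons that ends in an amino group, with its double bond between C3 and C9, drawn trans. C3 carries the amino group and one hydrogen; C9 carries a methyl group and one hydrogen. The aldehyde `C[CH:2](C)[CH:4]=O` is isobutyraldehyde. C4 is its aldehyde carbon, double-bonded to oxygen and bearing one hydrogen; C2 is the carbon attached to it, bearing two methyl groups and one hydrogen.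

Which end of the double bond takes which carbon of the aldehyde? The amino-bearing C3 takes C2, and the methyl-bearing C9 takes C4. C3-C9 drops to a single bond. At the saddle point the reacting atoms C2, C3, C9 and C4 form a ring of four atoms.

What is new in the product `C[CH:2](C)[CH:3](N)[CH:9](C)[CH:4]=O`? It is an open-chain amino aldehyde. C3 now bears an isopropyl group through C2, along with its amino group and hydrogen; C9 now bears the formyl group through C4, along with its methyl group and hydrogen.

B3LYP-D3(BJ)/def2-SVP for energies, geometries and harmonic frequencies alike, ideal gases at 298.15 K and 1 atm each; in this class two molecules meet at the saddle point, and barriers count from the separated molecules. Zero-point energy, thermal enthalpy and entropy all change on the way up; the first two changes, and minus the temperature times the third, make the electronic barrier a free energy of activation. For this step the calculation gives 49.4 kcal/mol in electronic energy and 64.3 kcal/mol in free energy: its correction is +14.9 kcal/mol. By itself the entropy term is +14.6 kcal/mol: two molecules that moved freely are one unit at the saddle point, and that motion is now vibration. In the 186 steps counted for this class the median correction is +13.8 kcal/mol, four in five from +12.2 kcal/mol to +15.2 kcal/mol; this step's correction lies inside that range. With only the electronic barrier of a further step in hand: add 13.8 kcal/mol, keep 1.6 kcal/mol as margin; at least four of five counted steps lay inside. 49.4 kcal/mol plus 13.8 kcal/mol makes 63.2 kcal/mol; computed: 64.3 kcal/mol; the gap, 1.1 kcal/mol, lies inside the margin.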